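A methyl group sits on each of the three atoms of the aziridine ring in `C[C@@H:3]1[N:1]([CH3:4])[C@@H:9]1C`, and the step as drawn is `C[C@@H:3]1[N:1]([CH3:4])[C@@H:9]1C>>C/[CH:3]=[N:1]/[CH:9](C)[CH3:4]`. The steps classed with this one are steps that start from one molecule, taken from two public data sets and computed anew; they share one pattern of bonds with it: a carbon-carbon bond forms, a carbon-carbon bond breaks, a carbon-nitrogen bond breaks and a carbon-nitrogen single bond becomes a double bond. For the class it counts which bonds change and which of them share an atom, nothing else in the molecule; no member has more than 10 non-hydrogen atoms.

What does each reacting atom carry at the start? The ring is built from N1, C3 and C9, and the molecule bears no formal charge. N1 carries the methyl carbon C4 and no hydrogen. C3 and C9 each carry one hydrogen and one further methyl group, and both are drawn as stereocentres.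

Which bonds change, and between which atoms? N1-C4 breaks, so the methyl group C4 leaves nitrogen. C9-C4 forms, and that same methyl group ends up on the ring carbon C9. C3-C9 breaks, so the ring opens. C3-N1 rises to a double bond. At the saddle point the reacting atoms C3, N1, C4 and C9 form a ring of four atoms.

What is new in the product? It is the open-chain imine `C/[CH:3]=[N:1]/[CH:9](C)[CH3:4]`. C3 now stands double-bonded to nitrogen, and C9 now bears two methyl groups, which makes it the central carbon of an isopropyl group on N1.

How high is the barrier of this step?

The geometries come from B3LYP-D3(BJ)/def2-SVP; the barriers, electronic energies in the gas phase, count from the minimum at the reactant end of the path.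

96.5 kcal/mol at B3LYP/def2-SVP, 95.6 kcal/mol at B3LYP-D3(BJ)/def2-SVP: this step's barrier moves by -0.9 kcal/mol between the two. In its class, 162 steps computed alike, the same change comes to -0.6 kcal/mol in the median and to between -1.7 kcal/mol and +0.2 kcal/mol in eight of ten: this step lies inside that span. The class's median move, -0.6 kcal/mol, is smaller than the allowance, so it is the allowance that counts; take the barrier at B3LYP/def2-SVP of a next step computed alike and add the median of its class; the barrier at B3LYP-D3(BJ)/def2-SVP should lie within 1.1 kcal/mol of that: the sum lay that near in eight of ten or more of the steps counted. Taken as it is, this step's barrier at B3LYP/def2-SVP misses the one at B3LYP-D3(BJ)/def2-SVP by 0.9 kcal/mol; the class's median added gives a sum of 95.9 kcal/mol, 0.3 kcal/mol away: within the allowance. The 162 steps counted include this step.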